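`O=[S:9]1(=O)[CH2:6][CH:1]=[CH:5][C@@H:4]1C1CCC1>>O=[S:9]=O.C1CC(/[CH:4]=[CH:5]\[CH:1]=[CH2:6])C1`

`O=[S:9]1(=O)[CH2:6][CH:1]=[CH:5][C@@H:4]1c1cccc(F)c1>>O=[S:9]=O.Fc1cccc(/[CH:4]=[CH:5]\[CH:1]=[CH2:6])c1`

The two reactions shown share their class: either one, taken from left to right as drawn, is a cheletropic loss of sulfur dioxide from a 3-sulfolene to a diene.

One group is changed from one structure to the other: the cyclobutyl member carries a cyclobutyl group on C4, and the 3-fluorophenyl member carries a 3-fluorophenyl group on that same carbon. The left-hand side of each reaction is one molecule, a five-membered ring of one sulfur and four carbons, with two oxygens on the sulfur and one carbon-carbon double bond in the ring. The right-hand side is two molecules: sulfur dioxide and an open-chain diene. In both members, C6-S9 and C4-S9 break, and the ring is gone on the right-hand side. C6-C1 rises to a double bond, C5-C4 rises to a double bond, and C1-C5 drops to a single bond. The changed group is bonded directly to C4, an atom whose bonds change, on both sides: on the left-hand side C4 is a ring carbon bonded to S9, and on the right-hand side it is one end of the diene, with C6 as the methylene end. In the 3-fluorophenyl member the fluorine stands two ring bonds away from the carbon bonded to C4.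

For both members the reaction energy is taken between the separate, relaxed molecules of the two sides, right-hand side less left-hand side; the same structures, optimised at B3LYP-D3(BJ)/def2-SVP, are used for both kinds of energy, and the harmonic frequencies come from that level; only the kind of energy changes; level and medium stay B3LYP-D3(BJ)/def2-SVP and the gas phase; lower means further towards the negative; at 1.0 kcal/mol or less apart, two reaction energies are too close to call; free energy is meant at 298.15 K, with each molecule as an ideal gas at 1 atm; both reactions split one molecule into two; the entropy gained with the new free motion enters only the free energy, with a minus sign.

Taken in electronic energy, the reaction energy is 9.5 kcal/mol in the cyclobutyl member's case and 6.3 kcal/mol in the 3-fluorophenyl member's; the 3-fluorophenyl member's reaction energy is the lower of the two, by 3.2 kcal/mol.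

The reaction energies in free energy are -7.2 kcal/mol (the cyclobutyl member) and -9.8 kcal/mol (the 3-fluorophenyl member), so that the 3-fluorophenyl member lies 2.6 kcal/mol lower.

The difference, the 3-fluorophenyl member's reaction energy less the cyclobutyl member's, is what a formal exchange would cost or give: the 3-fluorophenyl member's reaction forwards together with the cyclobutyl member's backwards.

Between electronic energy and free energy the shifts in reaction energy are -16.7 kcal/mol for the cyclobutyl member, -16.1 kcal/mol for the 3-fluorophenyl member; that takes the difference from -3.2 kcal/mol to -2.6 kcal/mol: a change of 0.6 kcal/mol.

In this class, where 365 pairs of 285 reactions are counted, the median sizes are 16.4 kcal/mol for the shift of a reaction energy and 0.4 kcal/mol for the change of a difference; in eight pairs out of ten the change stays at 0.8 kcal/mol or less; a lower member can be named in electronic energy in 269 pairs: in free energy the same member is lower in 248, the other in none, and the call is too close in 21; that count includes this pair.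

For a pair of the class that was not counted, no correction is applied: the difference in electronic energy is taken over in free energy, and eight times out of ten that misses by 0.8 kcal/mol or less; in 248 of the 269 ranked pairs the lower member stays the same; for a single reaction energy the median shift is 16.4 kcal/mol, two times the difference's 0.4 kcal/mol or more; what is measured is the change of the kind of energy, not the error of the harmonic treatment.

The rule, applied to this pair, misses by 0.6 kcal/mol, within the 0.8 kcal/mol allowed; the 3-fluorophenyl member stays the lower member, in electronic energy and in free energy.

How often such an estimate holds was counted on some computed cases of the class; for further cases it may hold less often.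

With the geometries unchanged, a better level, ωB97M-V/def2-TZVP, gives electronic reaction energies of +18.5 kcal/mol for the cyclobutyl member and +15.9 kcal/mol for the 3-fluorophenyl member.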